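`COC(=O)C[S@@:2](=O)[O:3][CH2:4][CH:7]=[CH2:5]`

Bonds to make and break here: C5-S2 and C4-O3, in `COC(=O)C[S@@:2](=O)[O:3][CH2:4][CH:7]=[CH2:5]>>COC(=O)C[S@:2](=O)([CH2:5][CH:7]=[CH2:4])=[O:3]`. The step drawn here, read from left to right, is a [2,3] rearrangement of an allyl sulfinate to an allyl sulfone.

Note for later, reading the drawing: C5-S2 is the new bond on the product side, and C4-O3 is gone from it. The left side is the sulfinate. S2 carries an oxo oxygen with no label, the single-bonded O3, and a methylene carbon that is bonded to the carbonyl carbon of a methyl ester. O3 links sulfur to the allyl chain through C4, a methylene carbon. C4 is bonded to C7, a carbon with one hydrogen, and C7 is double-bonded to C5, the terminal methylene. The right side is the sulfone. S2 has two oxo oxygens there, the unlabelled one and O3, and its other two partners are the ester's methylene carbon and C5. O3-S2 rises to a double bond. In the chain, C5-C7 drops to a single bond and C7-C4 rises to a double bond. C5 is the methylene carbon on sulfur on this side, and C4 is the terminal methylene, with C7 as its one carbon partner.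

Electronic energies in the gas phase are used throughout; the two levels differ in how the energy is computed, not in the structures: the geometries are those of B3LYP-D3(BJ)/def2-SVP; by reaction energy is meant the difference between the reactant and the product, each at its lowest located minimum. The reaction energy of this step is 4.1 kcal/mol at B3LYP-D3(BJ)/def2-SVP, -10.3 kcal/mol at B3LYP-D3(BJ)/def2-TZVP; the shift is -14.4 kcal/mol; so the reaction energy changes sign with the level. Over 97 counted steps of this class, the shift has a median of -14.5 kcal/mol, eight of ten from -15.4 kcal/mol to -13.2 kcal/mol; this step is among those counted and lies inside that span. Given a further step of the class, the class's rule gives that step's reaction energy at B3LYP-D3(BJ)/def2-TZVP as the one at B3LYP-D3(BJ)/def2-SVP less 14.5 kcal/mol, allowing 1.3 kcal/mol, as far as that span reaches from the median; the margin tells how well the one level can stand in for the other in this class, not how accurate either is. For this step the rule yields 4.1 kcal/mol less 14.5 kcal/mol, that is -10.4 kcal/mol; at B3LYP-D3(BJ)/def2-TZVP the calculation gives -10.3 kcal/mol; the difference, 0.1 kcal/mol, is inside the margin.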